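The left side of `COc1ccccc1[S@@+:1]([CH2-:8])[CH2:7][CH3:4]>>COc1ccccc1[S:1][CH3:8].[CH2:7]=[CH2:4]` has three carbon groups on the sulfur S1: an ortho-methoxyphenyl ring, with its methoxy group next to the ring carbon bonded to S1; the methylene carbon C8; and an ethyl group, with C7 bonded to S1 and C4 as its terminal methyl carbon.

The step drawn here, read from left to right, is an alpha',beta elimination of a free sulfonium ylide over five centres, the ylide carbon taking the beta hydrogen, giving an alkene and a sulfide.

S1 bears the formal positive charge and C8, directly bonded to it, bears the formal negative charge. C8 carries two hydrogens in the reactant, C7 carries two, and C4 carries three, H4 among them. The five centres are C8, H4, C4, C7 and S1. The C4-H4 bond breaks, the C8-H4 bond forms, and the S1-C7 bond breaks, while C4-C7 rises to a double bond. In the products, C8 bears three hydrogens as the methyl group of the neutral sulfide `COc1ccccc1[S:1][CH3:8]`, where S1 now bears the aryl ring and C8 with no formal charge, and C4 and C7 make up ethylene, `C=C`.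

Electronic energies in the gas phase, barriers from the reactant at its lowest located minimum; both levels on geometries from B3LYP-D3(BJ)/def2-SVP. From M06-2X/def2-TZVP to ωB97M-V/def2-TZVP this step's barrier goes from 20.2 kcal/mol to 21.5 kcal/mol: by +1.3 kcal/mol. In its class 62 steps are computed alike, median move +1.0 kcal/mol; between +0.7 kcal/mol and +1.2 kcal/mol fall eight of ten moves: this step lies over the upper end of that span. The barrier at ωB97M-V/def2-TZVP of a next step computed alike is estimated by its barrier at M06-2X/def2-TZVP with the class's median added, give or take 0.3 kcal/mol: among the steps counted the allowance covered eight of ten or more. This step's own barriers, 20.2 kcal/mol at M06-2X/def2-TZVP and 21.5 kcal/mol at ωB97M-V/def2-TZVP, differ by 1.3 kcal/mol; the sum with the median, 21.2 kcal/mol, is 0.3 kcal/mol off, within the allowance; that allowance is the span's longer side from the median: a step can lie beyond the end nearer the median and within the allowance. None of the 62 steps counted is this step.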